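`C[N:9]([CH:6]=[O:5])[SiH:3](C)C>>C/[N:9]=[CH:6]/[O:5][SiH:3](C)C`

`C[N:9]([C:6](c1cccc([N+](=O)[O-])c1)=[O:5])[SiH:3](C)C>>C/[N:9]=[C:6](\c1cccc([N+](=O)[O-])c1)[O:5][SiH:3](C)C`

As drawn, from left to right, either reaction is a 1,3-shift of a silyl group from nitrogen to oxygen.

A single group separates the two reactants: on C6, the hydrogen member carries a hydrogen atom and the 3-nitrophenyl member carries a 3-nitrophenyl ring. The rest of the two molecules is drawn alike. The reactant of the hydrogen member is a formamide, and that of the 3-nitrophenyl member is a benzamide with a nitro group on its ring. In each, C6 is the carbonyl carbon, double-bonded to O5 and single-bonded to N9. N9 also bears a methyl group and a dimethylsilyl group, attached through Si3, which carries two methyl groups and one hydrogen. In both reactions the Si3-O5 bond forms and the Si3-N9 bond breaks. In the same step, N9-C6 rises to a double bond and C6-O5 drops to a single bond. The varied group stands directly on C6, the atom between N9 and O5. C6 keeps the same three neighbours from reactant to product, and its bonds to N9 and O5 change from single to double and from double to single. In the 3-nitrophenyl member, one ring carbon is bonded to C6, and the nitro group stands meta to that carbon, further off from the reacting atoms. Each product is a silyl imidate, with the dimethylsilyl group on O5 and the methyl group on N9.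

The level B3LYP-D3(BJ)/def2-SVP and the gas phase apply to every barrier here; one set of geometries, from B3LYP-D3(BJ)/def2-SVP, serves both kinds of energy, and the harmonic frequencies come from there too; a barrier means, for both members, the height above the reactant at its lowest located minimum; at 1.0 kcal/mol or less a gap counts as too close to call; the free energies are for 298.15 K, each molecule taken as an ideal gas at 1 atm.

The hydrogen member comes to a barrier of 20.0 kcal/mol in electronic energy, the 3-nitrophenyl member to one of 14.9 kcal/mol; the 3-nitrophenyl member's is the lower by 5.1 kcal/mol.

The hydrogen member's barrier stands at 20.2 kcal/mol and the 3-nitrophenyl member's at 14.7 kcal/mol in free energy; between the two lies a gap of 5.5 kcal/mol, the 3-nitrophenyl member being the lower.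

The hydrogen member's barrier moves by +0.2 kcal/mol from electronic energy to free energy, the 3-nitrophenyl member's by -0.2 kcal/mol; with its sign, as the 3-nitrophenyl member's barrier less the hydrogen member's, the gap reads -5.1 kcal/mol and then -5.5 kcal/mol: a move of 0.4 kcal/mol.

For the 236 pairs counted in this class, which 163 reactions make up, a single barrier moves by a median of 0.6 kcal/mol, the gap of a pair by a median of 0.5 kcal/mol, signs left aside; eight of ten gaps stay within 1.2 kcal/mol; of the 158 pairs with a called gap in electronic energy the order is the same in free energy for 127, the other way round for 2 and too close to call for 29; this pair is among those counted.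

Should a further pair of this class come up, take the gap in electronic energy as the estimate of the gap in free energy, usually to within 1.2 kcal/mol; against a gap's 0.5 kcal/mol, a barrier's own median move is 0.6 kcal/mol: more, but not twice as much; what is counted is what the change of the kind of energy does to a pair's gap, not the error of the harmonic treatment.

Worked on this pair: a move of 0.4 kcal/mol, within the allowance of 1.2 kcal/mol; the order of the two holds, with the 3-nitrophenyl member the lower in electronic energy as in free energy.

How often such an estimate holds was counted on some computed cases of the class; for further cases it may hold less often.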